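Which groups sit on the reacting atoms, and next to them, in `C/[CH:1]=[CH:8]/[CH:3]=[CH2:5].N#C[C:4]#[C:9]C#N>>C[C@H:1]1[CH:8]=[CH:3][CH2:5][C:4](C#N)=[C:9]1C#N`?

As drawn, from left to right, this step is a Diels-Alder reaction with an alkyne as the dienophile.

What does the diene carry? It is a chain of five carbons: a methyl group, then C1, C8, C3 and C5. The double bonds C8-C1 and C5-C3 are joined by the single bond C3-C8. C1 bears the methyl group and one hydrogen, and C5 is a methylene end.

What does the alkyne carry? C4 and C9 share a triple bond, and each bears one cyano group and no hydrogen.

What stands on the right? One molecule, a ring of six carbons, in the sequence C1, C8, C3, C5, C4, C9. C1 is a stereocentre in this ring, drawn with one defined configuration.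

Which bonds are new, and which are gone? Two bonds form: C5-C4 and C1-C9. C3-C8 rises to a double bond. C5-C3 and C8-C1 each drop to a single bond. C4-C9, a triple bond in the alkyne, is a double bond in the ring. No atom loses a partner.

All energies are electronic energies in the gas phase; reaction energies are differences between the separate, relaxed molecules of the two sides; both levels are run on one set of geometries, from B3LYP-D3(BJ)/def2-SVP.

From M06-2X/def2-TZVP to ωB97M-V/def2-TZVP this step's reaction energy goes from -66.4 kcal/mol to -70.1 kcal/mol: the reaction energy shifts by -3.7 kcal/mol.

Within the class, over 121 counted steps, the same change of level shifts the reaction energy by -4.1 kcal/mol in the median, by -5.1 kcal/mol to -3.3 kcal/mol in eight of ten; among those counted, this step lies inside that span.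

For a further step in this class, the reaction energy at ωB97M-V/def2-TZVP is estimated as the one at M06-2X/def2-TZVP less 4.1 kcal/mol; 1.0 kcal/mol is the margin, as far as that span reaches from the median; such a margin covers the move from one level to the other and says nothing of the error left at the second.

This step by the rule: -66.4 kcal/mol less 4.1 kcal/mol comes to -70.5 kcal/mol, where ωB97M-V/def2-TZVP gives -70.1 kcal/mol, a gap of 0.4 kcal/mol, inside the margin.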